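`N#Cc1cccc([C:2](=[O:7])[CH2:9][B:3]2OCCCO2)c1`

I start with what is drawn. C2 is a carbonyl carbon, double-bonded to O7 and bonded to an aryl ring. That ring carries a cyano group meta to C2. C9 is a methylene joining C2 to B3. B3 carries two ring oxygens.

I write the step down: `N#Cc1cccc([C:2](=[O:7])[CH2:9][B:3]2OCCCO2)c1>>N#Cc1cccc([C:2]([O:7][B:3]2OCCCO2)=[CH2:9])c1`.

The step drawn here, read from left to right, is a 1,3-shift of boron from carbon to oxygen in an alpha-boryl ketone.

So B3-O7 forms and B3-C9 breaks. C9-C2 gains double-bond character and C2-O7 drops to a single bond.

What would the energy look like from the structures alone? The forecaster reasoned that the two oxygens on boron would partly fill its empty orbital. It reasoned that this would temper the attack by O7. The forecaster expected the meta cyano group to raise the barrier slightly. The forecaster thought that the oxygen lone pair and the vacant boron orbital would ease the migration. The forecaster argued that exchanging a boron-carbon bond for a boron-oxygen bond would outweigh the cost of trading the carbonyl double bond for a carbon-carbon double bond. It expected conjugation of the new alkene with the aryl ring to help further. The forecaster also expected the cyano group to make the product a little less favorable. The forecaster concluded that the product would lie clearly downhill.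

Now I commit to the climb. How high is it? Unless something else is named, barriers are counted from the minimum at the reactant end of the path and given in electronic energy, in the gas phase, at ωB97M-V/def2-TZVP//B3LYP-D3(BJ)/def2-SVP. The calculation gives a 26.4 kcal/mol barrier in electronic energy above the minimum at the reactant end of the path at ωB97M-V/def2-TZVP//B3LYP-D3(BJ)/def2-SVP in the gas phase.

The blind forecast of 22.0 kcal/mol for the barrier in electronic energy above the minimum at the reactant end of the path at ωB97M-V/def2-TZVP//B3LYP-D3(BJ)/def2-SVP in the gas phase came out 4.4 kcal/mol too low.

I keep the geometries and change the level. On the geometries optimised at B3LYP-D3(BJ)/def2-SVP, the saddle point's and those of the minima on both sides, the barrier in electronic energy above the minimum at the reactant end of the path in the gas phase comes to 27.8 kcal/mol at B3LYP-D3(BJ)/def2-SVP, 29.7 kcal/mol at ωB97X-D/6-311+G(d,p), 27.5 kcal/mol at ωB97X-D/def2-SVP and 26.4 kcal/mol at ωB97M-V/def2-TZVP.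

I take two of these against the level that made the geometries. Going from B3LYP-D3(BJ)/def2-SVP to ωB97X-D/6-311+G(d,p)//B3LYP-D3(BJ)/def2-SVP, in electronic energy in the gas phase, raises the barrier, counted from the minimum at the reactant end of the path, by 1.9 kcal/mol. Going from B3LYP-D3(BJ)/def2-SVP to ωB97X-D/def2-SVP//B3LYP-D3(BJ)/def2-SVP, in electronic energy in the gas phase, moves the barrier, counted from the minimum at the reactant end of the path, by 0.3 kcal/mol: the two values count as about the same.

I leave the vacuum last, and I change the medium four ways. First, the barrier, counted from the minimum at the reactant end of the path, moves by 0.6 kcal/mol on the way from the gas phase into a conductor-like polarizable continuum model of acetonitrile, at B3LYP-D3(BJ)/def2-SVP, in electronic energy: the two values count as about the same. Second, the barrier, counted from the minimum at the reactant end of the path, moves by 0.9 kcal/mol on the way from the gas phase into the SMD (solvation model based on density) continuum model of acetonitrile, at B3LYP-D3(BJ)/def2-SVP, in electronic energy: the two values count as about the same. Third, the barrier, counted from the minimum at the reactant end of the path, moves by 0.3 kcal/mol on the way from the gas phase into a conductor-like polarizable continuum model of toluene, at B3LYP-D3(BJ)/def2-SVP, in electronic energy: the two values count as about the same. Fourth, the barrier, counted from the minimum at the reactant end of the path, moves by 0.7 kcal/mol on the way from the gas phase into the SMD (solvation model based on density) continuum model of toluene, at B3LYP-D3(BJ)/def2-SVP, in electronic energy: the two values count as about the same.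

Where does the step lead? I go to the far end of the path.

The step has a -10.8 kcal/mol reaction energy in electronic energy between the minima at the two ends of the path at B3LYP-D3(BJ)/def2-SVP in the gas phase.

The step shows a -9.7 kcal/mol reaction energy in electronic energy between the minima at the two ends of the path at ωB97M-V/def2-TZVP//B3LYP-D3(BJ)/def2-SVP in the gas phase.

The blind forecast of -13.0 kcal/mol for the reaction energy in electronic energy between the minima at the two ends of the path at ωB97M-V/def2-TZVP//B3LYP-D3(BJ)/def2-SVP in the gas phase came out 3.3 kcal/mol too low.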